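The forecaster thought first of the furan in this step: `Cc1c(C(/[CH:7]=[CH:6]/c2cscc2)=O)sc(NC)n1.[cH:3]1[cH:5]o[cH:8][cH:4]1>>c1scc([C@@H:6]2[C@@H:7](C(=O)c3c(C)nc(NC)s3)[C@@H:8]3[CH:4]=[CH:3][C@H:5]2O3)c1`. The forecaster had the drawings, the changing bonds, the method and what was asked, and no number.

In kind, the step is a Diels-Alder reaction.

What do the drawings settle? In the substrate, C7 carries the carbonyl group and C6 carries the thiophene ring. In the furan, C5 and C8 are the two carbons bonded to oxygen. The new bonds are C6-C5 and C7-C8, and in the product the oxygen bridges C5 and C8. C7-C6 drops to a single bond, as do C5-C3 and C4-C8, while C3-C4 becomes double.

How high should the barrier be? The forecaster reasoned that the furan would be a poor diene because reaction would sacrifice the stabilisation of its ring. It judged the enone only moderately activated. The forecaster thought the carbonyl group would withdraw electrons, but it reasoned that the aminothiazole ring would weaken that pull. The forecaster expected the thiophene ring to add conjugation that would be lost on reaction. It reasoned that the two partners would keep only part of their mutual attraction at the transition state, which would add to the barrier. The forecaster expected a high barrier.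

What shape should the transition state have? The forecaster argued that the polarisation of the enone would decide it. It reasoned that C6 would be the electrophilic end, beta to the carbonyl group. It expected C5 to attack C6 first. Negative charge should then build on C7, where the carbonyl group could delocalise it, and the furan oxygen should stabilise positive charge at C8. The forecaster concluded that C6-C5 would be clearly more advanced and that C7-C8 would be clearly less so.

Now the calculation.

The origin of both geometries and energies is the neural network potential OrbMol v2. The potential imitates ωB97M-V/def2-TZVPD. A small network trained on like steps at the potential's target DFT level corrected geometries and energies alike.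

Counting starts at the complex of both partners, in gas-phase electronic energy.

The height comes first. The calculation finds an activation barrier of 26.0 kcal/mol; the blind guess of 28.0 kcal/mol for the barrier ended up 2.0 kcal/mol too high. For the step as a whole it has a -3.4 kcal/mol reaction energy from the first minimum to the last. Just one starting arrangement and conformer of the partners was followed.

Next come the bonds of the two reactants. GFN2-xTB gave charges and Wiberg bond orders. The transition state has C7-C6 with a bond order of 1.38. Within the furan ring it shows C5-C3 with a bond order of 1.28, C3-C4 with a bond order of 1.56 and C4-C8 with a bond order of 1.30.

How far have the new bonds come? Their computed values are C6-C5 with a bond order of 0.40 and C7-C8 with a bond order of 0.33.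

Which lengths belong to them? The product has C6-C5 measuring 1.56 Å at the end of the path and C7-C8 at 1.57 Å at the path's product end.

The computed saddle point has C6-C5 at 2.04 Å at the saddle; the guess of 2.08 Å for C6-C5 came out 0.04 Å too long.

The same structure has C7-C8 at 2.16 Å at the transition state; the guess of 2.50 Å for C7-C8 came out 0.34 Å too long. The carbonyl group on the alkene lies away from the diene (exo), and the other approach is not told here.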